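What sits on or next to the reacting atoms, before anything is computed? Take the chloro member, `Cl[C:8]([CH:4]=[CH2:5])=[CH2:2].N#CCOC(=O)[CH:3]=[CH2:9]>>N#CCOC(=O)[C@H:3]1[CH2:2][C:8](Cl)=[CH:4][CH2:5][CH2:9]1`. The diene `[CH2:5]=[CH:4][C:8](=[CH2:2])Cl` carries its chlorine atom on C8, an inner carbon of the chain C2, C8, C4, C5. C2 and C5 are the two methylene ends, and C8 stands directly beside C2. The partner `[CH2:9]=[CH:3]C(=O)OCC#N` has its ester group on C3, while C9 is a bare methylene end. The ester oxygen carries a methylene group that ends in a cyano group.

Which bonds have to change? As drawn, C5-C9 forms and C2-C3 forms, closing the six-membered ring of `N#CCOC(=O)[C@@H:3]1[CH2:9][CH2:5][CH:4]=[C:8](Cl)[CH2:2]1`. C4-C8 rises to a double bond. C5-C4 drops to a single bond, C8-C2 drops to a single bond, and C9-C3 drops to a single bond.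

What differs from member to member? The partner stays the same, and only the group on C8 changes. The next diene is `[CH2:5]=[CH:4][C:8](=[CH2:2])C(F)(F)F`, then come `[CH2:5]=[CH:4][C:8](=[CH2:2])F` and `[CH2:5]=[CH:4][C:8](=[CH2:2])Br`. Three members, chloro, fluoro and bromo, put a halogen atom straight onto C8. The trifluoromethyl member puts a carbon atom there, and that carbon bears three fluorine atoms.

What could one say from these drawings alone? The forecaster reasoned that the ranking would be set by how the group on C8 changes the electron richness of the diene. It argued that the trifluoromethyl group would pull density out of the diene and give nothing back, so the gap to the ester partner should widen. The forecaster thought that the halogens would partly offset their pull by pushing lone-pair density back. Fluorine was expected to help least, with the strongest pull and what the forecaster mistook for the poorest overlap, though among the halogens its lone pair in fact overlaps best with carbon. The forecaster reasoned that chlorine and bromine would raise the filled level of the diene, and it expected their polarizability to add an attractive contact with the incoming partner. The barriers should therefore rise from bromo through chloro and fluoro to trifluoromethyl.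

That ranking needs energies, and energies need a convention. What follows is electronic energy at ωB97M-V/def2-TZVP on geometries from B3LYP-D3(BJ)/def2-SVP in the gas phase wherever nothing else is named, with each barrier counted from the separated molecules.

How high is each climb, then? The four side by side: the blind forecast that the barriers would rise in the order the bromo member, the chloro member, the fluoro member and the trifluoromethyl member does not hold: in rising order of the barrier in electronic energy above the separated molecules at ωB97M-V/def2-TZVP//B3LYP-D3(BJ)/def2-SVP in the gas phase: the trifluoromethyl member, 14.0 kcal/mol; the bromo member, 15.7 kcal/mol, and the chloro member, 16.0 kcal/mol, about the same; the fluoro member, 17.3 kcal/mol. The whole spread comes to a range of 3.3 kcal/mol between the lowest and the highest value of the barrier in electronic energy above the separated molecules at ωB97M-V/def2-TZVP//B3LYP-D3(BJ)/def2-SVP in the gas phase in the series. A second reckoning on the same geometries gives a range of 3.2 kcal/mol between the lowest and the highest value of the barrier in electronic energy above the separated molecules at B3LYP-D3(BJ)/def2-SVP in the gas phase in the series.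

Now the reaction energies, one member at a time. The chloro ring closes with a reaction energy for the chloro member of -47.9 kcal/mol in electronic energy between the separate, relaxed molecules of the two sides at ωB97M-V/def2-TZVP//B3LYP-D3(BJ)/def2-SVP in the gas phase. The trifluoromethyl ring comes with a reaction energy for the trifluoromethyl member of -50.6 kcal/mol in electronic energy between the separate, relaxed molecules of the two sides at ωB97M-V/def2-TZVP//B3LYP-D3(BJ)/def2-SVP in the gas phase. The fluoro ring has a reaction energy for the fluoro member of -47.3 kcal/mol in electronic energy between the separate, relaxed molecules of the two sides at ωB97M-V/def2-TZVP//B3LYP-D3(BJ)/def2-SVP in the gas phase. The bromo ring shows a reaction energy for the bromo member of -48.4 kcal/mol in electronic energy between the separate, relaxed molecules of the two sides at ωB97M-V/def2-TZVP//B3LYP-D3(BJ)/def2-SVP in the gas phase.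

Does the reaction energy go along with the barrier here?

Among the four members, in every pair that differs in both, the lower barrier in electronic energy above the separated molecules at ωB97M-V/def2-TZVP//B3LYP-D3(BJ)/def2-SVP in the gas phase goes with the lower reaction energy between the separate, relaxed molecules of the two sides; in one further pair the barrier differs though the reaction energy does not.

The next thing to pin down is the geometry of the two new bonds at the saddle point. The optimised structures have 2.10 Å for C5-C9 and 2.45 Å for C2-C3 at the transition state of the chloro member, and 2.13 Å for C5-C9 and 2.43 Å for C2-C3 at the transition state of the trifluoromethyl member. The other two members show 2.07 Å for C5-C9 and 2.48 Å for C2-C3 at the transition state of the fluoro member, and 2.11 Å for C5-C9 and 2.45 Å for C2-C3 at the transition state of the bromo member.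

A distance is still only a distance, and a careful reader will want a measure of the bonding itself. By bond order is meant the Wiberg bond order in the IAO basis, at B3LYP-D3(BJ)/def2-SVP. Take the fluoro member: C5-C9 has covered 45% of the way to its product bond order at the transition state of the fluoro member, and C2-C3 has covered 27% of the way to its product bond order. Put as a plain statement, at the transition state of the fluoro member, C5-C9 is further along than C2-C3. The trifluoromethyl member supplies the same pair of figures: C5-C9 has covered 41% of the way to its product bond order at the transition state of the trifluoromethyl member, and C2-C3 has covered 27% of the way to its product bond order.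

Where along the path do these saddle points stand? The transition state is early in all four members.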